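`CC(=O)[C:4]1([S@@:7](C)=[O:8])CC[CH2:9]1`

The question: how high is the barrier of the step drawn below, and what does that number mean?

The reactant holds a four-membered carbon ring. One ring carbon, C4, carries an acetyl group and the sulfur S7, and S7 bears a methyl group and the oxygen O8. The neighbouring ring carbon C9 carries the hydrogen H9. The reaction as drawn is `CC(=O)[C:4]1([S@@:7](C)=[O:8])CC[CH2:9]1>>CC(=O)[C:4]1=[CH:9]CC1.C[S:7][OH:8]`. The H9-O8 bond forms, the H9-C9 bond breaks, the C4-S7 bond breaks, S7-O8 drops to a single bond, and C9-C4 rises to a double bond. Two molecules stand on the right: a ring alkene that keeps the acetyl group on C4, and a small molecule in which S7 is bonded to O8 and O8 to the former H9.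

The step drawn here, read from left to right, is a sulfoxide syn elimination.

From the structures one would expect the acetyl group to stabilise the saddle point by conjugation with the developing double bond. The forecaster reasoned that the small ring should hold H9 and S7 nearly eclipsed at little torsional cost. It reasoned that the forming H9-O8 bond should partly repay the breaking of the H9-C9 bond. It concluded that these features should pull the barrier down. The forecaster expected a positive reaction energy because the double bond in the small ring and the bond count should outweigh conjugation.

How high is the saddle point? The level is ωB97M-V/def2-TZVP//B3LYP-D3(BJ)/def2-SVP in the gas phase, the energies are given in electronic energy and a barrier is counted from the reactant at its lowest located minimum, unless something else is named. The calculation finds a barrier of 37.4 kcal/mol at ωB97M-V/def2-TZVP//B3LYP-D3(BJ)/def2-SVP in the gas phase, in electronic energy, above the reactant at its lowest located minimum. The blind forecast of 29.0 kcal/mol for the barrier in electronic energy above the reactant at its lowest located minimum at ωB97M-V/def2-TZVP//B3LYP-D3(BJ)/def2-SVP in the gas phase lies 8.4 kcal/mol under the calculated value.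

One saddle point can carry several correct barriers, so the kind of energy comes next. Zero-point energy enters with a barrier of 33.5 kcal/mol at ωB97M-V/def2-TZVP//B3LYP-D3(BJ)/def2-SVP in the gas phase, in electronic energy with zero-point energy, above the reactant at its lowest located minimum. Enthalpy comes out as a barrier of 33.5 kcal/mol at ωB97M-V/def2-TZVP//B3LYP-D3(BJ)/def2-SVP in the gas phase, in enthalpy, above the reactant at its lowest located minimum. Free energy brings a barrier of 33.3 kcal/mol at ωB97M-V/def2-TZVP//B3LYP-D3(BJ)/def2-SVP in the gas phase, in free energy (harmonic, 1 atm), above the reactant at its lowest located minimum. The other standard state shows a barrier of 33.3 kcal/mol at ωB97M-V/def2-TZVP//B3LYP-D3(BJ)/def2-SVP in the gas phase, in free energy (harmonic, 1 M), above the reactant at its lowest located minimum.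

The treatment of low modes after Grimme gives each vibration an entropy between that of a harmonic oscillator and that of a free rotor, closer to the rotor the softer the vibration, while zero-point energy and enthalpy stay harmonic. This treatment yields a barrier of 33.3 kcal/mol at ωB97M-V/def2-TZVP//B3LYP-D3(BJ)/def2-SVP in the gas phase, in free energy (low modes after Grimme, 1 atm), above the reactant at its lowest located minimum. With the other standard state it yields a barrier of 33.3 kcal/mol at ωB97M-V/def2-TZVP//B3LYP-D3(BJ)/def2-SVP in the gas phase, in free energy (low modes after Grimme, 1 M), above the reactant at its lowest located minimum.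

The level of theory is the next thing to vary. Keeping the structures of the saddle point and of the minima on both sides as B3LYP-D3(BJ)/def2-SVP gave them, the barrier in electronic energy above the reactant at its lowest located minimum in the gas phase is 23.2 kcal/mol at B3LYP-D3(BJ)/def2-SVP, 31.5 kcal/mol at M06-2X/6-311+G(d,p), 35.8 kcal/mol at M06-2X/def2-TZVP, 31.6 kcal/mol at ωB97X-D/6-311+G(d,p) and 37.4 kcal/mol at ωB97M-V/def2-TZVP. Set against the geometry's own level, each of the others shows a shift. From B3LYP-D3(BJ)/def2-SVP to M06-2X/6-311+G(d,p)//B3LYP-D3(BJ)/def2-SVP the barrier, counted from the reactant at its lowest located minimum, rises by 8.3 kcal/mol; both barriers are in electronic energy in the gas phase. Likewise, from B3LYP-D3(BJ)/def2-SVP to M06-2X/def2-TZVP//B3LYP-D3(BJ)/def2-SVP the barrier, counted from the reactant at its lowest located minimum, rises by 12.6 kcal/mol; both barriers are in electronic energy in the gas phase. In the same comparison, from B3LYP-D3(BJ)/def2-SVP to ωB97X-D/6-311+G(d,p)//B3LYP-D3(BJ)/def2-SVP the barrier, counted from the reactant at its lowest located minimum, rises by 8.4 kcal/mol; both barriers are in electronic energy in the gas phase.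

Where does the step lead? The path has a 5.1 kcal/mol reaction energy at B3LYP-D3(BJ)/def2-SVP in the gas phase, in electronic energy, between the minima at the two ends of the path. The same path shows a 14.7 kcal/mol reaction energy at ωB97M-V/def2-TZVP//B3LYP-D3(BJ)/def2-SVP in the gas phase, in electronic energy, between the minima at the two ends of the path. The step carries a 22.8 kcal/mol reaction energy at ωB97M-V/def2-TZVP//B3LYP-D3(BJ)/def2-SVP in the gas phase, in electronic energy, between the separate, relaxed molecules of the two sides. The blind forecast of 9.0 kcal/mol for the reaction energy in electronic energy between the separate, relaxed molecules of the two sides at ωB97M-V/def2-TZVP//B3LYP-D3(BJ)/def2-SVP in the gas phase lies 13.8 kcal/mol under the calculated value.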